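What happens in this step, and how far does its barrier depend on the kind of calculation?

The groups on the reacting atoms can be read straight from the drawing, `C[C-:6]=[N+:3]=[C:2](N)[C:7](C)(C)[CH3:9]>>C[C:6](=[N:3][C:2](N)=[C:7](C)C)[CH3:9]`: C2 carries an amino group and the tert-butyl carbon C7, and C6 carries one methyl group.

The steps of one class all share one pattern of changing bonds between the same elements; in this step a carbon-carbon bond forms, a carbon-carbon bond breaks, a carbon-carbon single bond becomes a double bond and a carbon-nitrogen double bond becomes a single bond; the members are steps that start from one molecule, taken from a public data set and computed anew. The class takes in which changing bonds share an atom and leaves out all else in a structure; in size the members go up to 9 non-hydrogen atoms.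

The reactant is a single open-chain molecule, neutral overall, with a formal negative charge on C6 and a formal positive charge on N3. C6 is double-bonded to N3, and N3 is double-bonded to C2. Neither C6 nor C2 bears a hydrogen. C7 is a quaternary carbon: besides C2 it carries three methyl groups, and one of these is C9. The reacting atoms lie along the chain C7, C2, N3, C6, with C9 at C7 on one end and the open position at C6 on the other. The C9-C7 bond breaks and the C9-C6 bond forms. In the same step the C2-C7 bond rises to a double bond and the C2-N3 bond drops to a single bond. The product has no formal charges: C6 now bears two methyl groups, and C7 bears two methyl groups and a double bond to C2.

Electronic energies in the gas phase, barriers from the minimum at the reactant end of the path; both levels on geometries from B3LYP-D3(BJ)/def2-SVP.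

Between M06-2X/def2-TZVP and ωB97M-V/def2-TZVP this step's barrier moves by -1.0 kcal/mol: from 59.1 kcal/mol to 58.1 kcal/mol.

Over 38 steps of the class, computed alike, that change has a median of -1.1 kcal/mol; its middle eight tenths run from -2.1 kcal/mol to -0.3 kcal/mol: this step lies inside that span.

The barrier at ωB97M-V/def2-TZVP of a next step computed alike is estimated by its barrier at M06-2X/def2-TZVP with the class's median added, give or take 1.0 kcal/mol: the sum lay that near in eight of ten or more of the steps counted.

Left as it stands, this step's 59.1 kcal/mol at M06-2X/def2-TZVP lies 1.0 kcal/mol from its barrier at ωB97M-V/def2-TZVP; the class's median added gives a sum of 58.0 kcal/mol, 0.1 kcal/mol away: within the allowance.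

The 38 steps counted include this step.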